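Two groups sit on the five-membered ring of the reactant `COC(=O)c1ccc(-[n:7]2[n:5][n:6][c:2](C(F)(F)F)[n:1]2)cc1`: a trifluoromethyl group on the ring carbon C2 and a benzene ring on the ring nitrogen N7. That benzene ring carries a methyl ester group at the position para to N7. The ring holds four nitrogen atoms and one carbon atom, and the other three ring atoms, N1, N5 and N6, bear no substituent. N1 stands between N7 and C2; on the other way round the ring, N5 is bonded to N7 and N6 is bonded to C2. The step as drawn is `COC(=O)c1ccc(-[n:7]2[n:5][n:6][c:2](C(F)(F)F)[n:1]2)cc1>>COC(=O)c1ccc([N-:7][N+:1]#[C:2]C(F)(F)F)cc1.[N:5]#[N:6]`. The step drawn here, read from left to right, is a loss of dinitrogen from a 2,5-disubstituted tetrazole to a nitrile imine.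

Two bonds break in this step, C2-N6 and N7-N5, and no new bond forms between atoms that were apart. Each of the two joins a ring atom that bears a group to a ring nitrogen that bears none. With both bonds gone the ring is open, and the atoms N5 and N6 leave as the separate molecule `[N:5]#[N:6]`, in which N5-N6 is drawn as a triple bond. The remaining atoms stay in one molecule, the product `COC(=O)c1ccc([N-:7][N+:1]#[C:2]C(F)(F)F)cc1`. In this open chain N7 stays bonded to N1, and N1 stays bonded to C2, with C2-N1 drawn as a triple bond. The reactant is drawn with no formal charges, whereas the product carries a formal negative charge on N7 and a formal positive charge on N1. Both groups keep their places: the benzene ring with its para ester group remains on N7, at one end of the chain, and the trifluoromethyl group remains on C2, at the other end. The middle atom of the chain, N1, bears no group on either side of the reaction. No bond of the ester group or of the trifluoromethyl group appears among those that change. The substituents therefore stand directly on the two atoms that each lose a ring bond, N7 and C2.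

At B3LYP-D3(BJ)/def2-SVP in the gas phase: electronic energies, counted from the minimum at the reactant end of the path; a bond's progress is the share made of its change in Wiberg bond order between the path's two ends. The step has a barrier of 39.3 kcal/mol and a reaction energy of +18.5 kcal/mol. The saddle point in numbers: C2-N6 1.77 Å (bond order 0.53) and N7-N5 2.33 Å (bond order 0.23). At the saddle point the two breaking bonds have come 71% of their way on the mean; its class, 215 steps computed alike, has a median of 68%, with eight of ten from 67% to 70%: this step lies at the upper edge of that span, within a point of its end. Halved at the median of their reaction energies, +18.9 kcal/mol, these steps show a median of 68% at the saddle points of the less uphill half and of 68% in the other half: within a point of each other: in this class the two halves do not part; this step is of the less uphill half. Beside two other classes computed alike, from the most downhill on, each with its median reaction energy and the median of how far the bonds have come at its saddle points: 662 steps of the kind a 1,3-dipolar cycloaddition of a nitrile sulfide to an alkene: -34.8 kcal/mol, 27%; 68 steps of the kind a [2+2] cycloaddition of two ketenes to a cyclobutane-1,3-dione: -27.8 kcal/mol, 39%; this step's own class, 215 steps: +18.9 kcal/mol, 68%. Within 2 points of the median of this step's class: there lie eight of ten or more of its steps, and so much a next step of the class has to allow for. At the more reliable ωB97M-V/def2-TZVP the median reaction energy for the 1,3-dipolar cycloaddition of a nitrile sulfide to an alkene would be about -45 kcal/mol in place of -34.8 kcal/mol.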